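Look at the groups around the reacting atoms in `c1c([C:6](=O)/[CH:5]=[CH:8]/c2ccc(c(OC)c2)OCC#C)cn(C)c1.C(C[S-:2])O>>c1c(c(OC)cc([C@H:8](/[CH:5]=[C:6](/c2ccn(c2)C)[O-])[S:2]CCO)c1)OCC#C`. What sits on C8? On the substrate, C8 bears a hydrogen and an aryl ring, and that ring carries a methoxy group and a propargyloxy group. C8 is joined to C5 by a double bond, and C5 is bonded to the carbonyl carbon C6. C6 carries the carbonyl oxygen and a pyrrole ring with a methyl group on nitrogen. What about the other partner? In the hydroxyethanethiolate, S2 carries the negative charge, and a two-carbon chain joins it to a hydroxyl group.

Which bonds change? C8-S2 forms, C8-C5 drops to a single bond, C5-C6 turns into a double bond, and the bond from C6 to its oxygen drops to a single bond. In the product, the negative charge is drawn on the oxygen of C6. The reaction is a conjugate addition of a thiolate to an unsaturated carbonyl compound.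

What would you make of this from the drawing? The forecaster reasoned that C8 would be a reluctant electrophile. It mistakenly thought the two oxygens on the aryl ring would both feed electron density into the alkene, but the methoxy oxygen is meta to the alkene, and only the para propargyloxy oxygen can do so. The forecaster argued that the pyrrole ring would weaken the acceptor. It expected these groups to raise the barrier. The forecaster expected a long forming bond at the saddle point, because sulfur should bond at long range. The source of both geometries and energies is a neural network potential, OrbMol v2. The potential imitates ωB97M-V with def2-TZVPD. A small network trained on like steps at the potential's target DFT level corrected both geometries and energies.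

How far apart are the two reacting atoms? The computation shows C8-S2 of length 2.47 Å in the transition state, against C8-S2 at 1.90 Å at the path's product end. On that distance, the blind guess of 2.40 Å for C8-S2 at the saddle is 0.07 Å shorter than the calculated value.

What do the bonds look like at this saddle point? Wiberg bond orders and charges come from GFN2-xTB. The computed structure shows a C8-S2 bond order of 0.33 in the transition structure, a C8-C5 bond order of 1.50 and a C5-C6 bond order of 1.20.

Which partner gives electrons? The hydroxyethanethiolate has given up electron density at the saddle point, and the substrate has taken up electron density at the saddle point.

Now, how high does the barrier lie? Counting starts at the two partners' complex, with gas-phase electronic energy. You get a barrier of 6.3 kcal/mol. The blind forecast of 12.0 kcal/mol for the barrier lies 5.7 kcal/mol over the calculated value. The barrier counts from a single conformer and arrangement of the partners, and a lower one is not ruled out.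

Where does the step finish? The calculation puts it at a 0.6 kcal/mol reaction energy from the first minimum to the last. The drawing leaves out a hydrogen bond from a hydroxyl hydrogen to S2, present at all three points. The saddle point lies below the separated partners.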